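`CC(C)(C)/[CH:7]=[N+:2](/C)[O-:3].C[CH:4]=[CH2:9]`

Two new bonds have to be made: C7-C4 and O3-C9. In the same step, C7-N2 and C4-C9 each drop to a single bond. The reaction as drawn is `CC(C)(C)/[CH:7]=[N+:2](/C)[O-:3].C[CH:4]=[CH2:9]>>CC(C)(C)[C@@H:7]1[N:2](C)[O:3][CH2:9][C@H:4]1C`. As drawn, from left to right, this step is a 1,3-dipolar cycloaddition of a nitrone to an alkene. C7 carries the tert-butyl group and C4 the methyl group. The product ring holds five atoms: C7, N2, O3, C9 and C4. The saddle point discussed here has an endo shape, with methyl as the reference group.

How high is the barrier to that saddle point, and can one number answer the question? Which kind of energy is being quoted, and from which starting point is it counted?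

Here the level is ωB97M-V/def2-TZVP//B3LYP-D3(BJ)/def2-SVP in the gas phase, energies are told in electronic energy and a barrier is measured from the separated molecules, save where something else is named. For the bare electronic energy, the step has a barrier of 19.0 kcal/mol above the separated molecules, in electronic energy at ωB97M-V/def2-TZVP//B3LYP-D3(BJ)/def2-SVP in the gas phase. With zero-point energy included, the step shows a barrier of 20.7 kcal/mol above the separated molecules, in electronic energy with zero-point energy at ωB97M-V/def2-TZVP//B3LYP-D3(BJ)/def2-SVP in the gas phase. Enthalpy comes next, with a barrier of 19.8 kcal/mol above the separated molecules, in enthalpy at ωB97M-V/def2-TZVP//B3LYP-D3(BJ)/def2-SVP in the gas phase. Free energy in its harmonic form gives a barrier of 33.6 kcal/mol above the separated molecules, in free energy (harmonic, 1 atm) at ωB97M-V/def2-TZVP//B3LYP-D3(BJ)/def2-SVP in the gas phase. The barrier, counted from the separated molecules, rises by 14.6 kcal/mol when free energy (harmonic, 1 atm) takes the place of electronic energy at B3LYP-D3(BJ)/def2-SVP in the gas phase.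

The treatment of low modes after Grimme gives each vibration an entropy between that of a harmonic oscillator and that of a free rotor, closer to the rotor the softer the vibration, while zero-point energy and enthalpy stay harmonic. With that treatment the step has a barrier of 33.9 kcal/mol above the separated molecules, in free energy (low modes after Grimme, 1 atm) at ωB97M-V/def2-TZVP//B3LYP-D3(BJ)/def2-SVP in the gas phase. The standard state is the remaining variation: the harmonic free energy then comes out as a barrier of 31.8 kcal/mol above the separated molecules, in free energy (harmonic, 1 M) at ωB97M-V/def2-TZVP//B3LYP-D3(BJ)/def2-SVP in the gas phase. With low modes after Grimme, the counterpart is a barrier of 32.0 kcal/mol above the separated molecules, in free energy (low modes after Grimme, 1 M) at ωB97M-V/def2-TZVP//B3LYP-D3(BJ)/def2-SVP in the gas phase.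

All of these values count from the separated molecules. From the second starting point, the calculation finds a barrier of 22.7 kcal/mol above the complex of the two partners, in electronic energy at ωB97M-V/def2-TZVP//B3LYP-D3(BJ)/def2-SVP in the gas phase. The harmonic free energy from the same complex gives a barrier of 28.3 kcal/mol above the complex of the two partners, in free energy (harmonic, 1 atm) at ωB97M-V/def2-TZVP//B3LYP-D3(BJ)/def2-SVP in the gas phase. With low modes after Grimme, the count from the complex is a barrier of 26.3 kcal/mol above the complex of the two partners, in free energy (low modes after Grimme, 1 atm) at ωB97M-V/def2-TZVP//B3LYP-D3(BJ)/def2-SVP in the gas phase.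

How far apart do the two zeros lie? Counted from the complex of the two partners the barrier in electronic energy at B3LYP-D3(BJ)/def2-SVP in the gas phase is 5.7 kcal/mol higher than counted from the separated molecules. The depth of the complex is no sharp number here: in a double-zeta basis close partners borrow each other's basis functions, and that lowers both the complex and the transition state by a few kcal/mol against the separated molecules.

Where does the step lead? The step has a -28.5 kcal/mol reaction energy between the minima at the two ends of the path, in electronic energy at ωB97M-V/def2-TZVP//B3LYP-D3(BJ)/def2-SVP in the gas phase. The step also shows a -22.4 kcal/mol reaction energy between the minima at the two ends of the path, in electronic energy at B3LYP-D3(BJ)/def2-SVP in the gas phase.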